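Trust nothing yet, and start at the reactant end, with what is drawn: `[cH:5]1[cH:11][n:10][n:7][cH:9][n:3]1.C[Si](C)(C)[C:4](C)=[CH2:2]>>C[Si](C)(C)[C@@:4]1(C)[C@@H:11]2[CH:5]=[N:3][C@@H:9]([N:7]=[N:10]2)[CH2:2]1`. The step drawn here, read from left to right, is a Diels-Alder reaction of an azine with an alkene.

Take the left side atom by atom. The six-membered ring of `[cH:5]1[cH:11][n:10][n:7][cH:9][n:3]1` runs C5, C11, N10, N7, C9, N3, so it holds three nitrogen atoms and three carbon atoms, each carbon with one hydrogen. N10 and N7 are neighbours, while N3 stands alone between C5 and C9. In `[CH2:2]=[C:4](C)[Si](C)(C)C`, C4 bears a methyl group and a trimethylsilyl group and has no hydrogen, and C2 is a methylene end joined to C4 by a double bond.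

What must change can be read off the drawing. Two bonds form, C11-C4 and C9-C2, so C4 and C2 become a bridge of two carbons between C11 and C9. C4-C2 drops to a single bond. N10-N7 rises to a double bond, and so does C5-N3. C11-N10, N7-C9, C5-C11 and C9-N3 each drop to a single bond. The six original ring atoms stay in one ring, and C11, C9 and C4 each end up with four different neighbours.

Energies have to come from the calculation, and what follows is electronic energy at B3LYP-D3(BJ)/def2-SVP in the gas phase wherever nothing else is named, with each barrier counted from the complex of the two partners. As for the other figures, the bond orders are of Wiberg's kind, in the IAO basis and the charges are IAO charges.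

What do C11-C4 and C9-C2 look like on the climb? At 49% of the stretch of the path in which the bonds change the electronic energy at B3LYP-D3(BJ)/def2-SVP in the gas phase is 21.3 kcal/mol above the complex of the two partners, with C11-C4 at 2.26 Å (bond order 0.31), C9-C2 at 2.10 Å (0.39).

Where, then, does the transition state lie? The transition state lies at 53% of the stretch of the path in which the bonds change.

How high does it stand? The calculation gives a 21.6 kcal/mol barrier in electronic energy above the complex of the two partners at B3LYP-D3(BJ)/def2-SVP in the gas phase. Beside it stands a 22.9 kcal/mol barrier in electronic energy above the complex of the two partners at ωB97M-V/def2-TZVP//B3LYP-D3(BJ)/def2-SVP in the gas phase.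

How far have the two forming bonds come there? The two forming bonds have made 43% of their change in bond order at the transition state, on average: by that measure (under 40% early, over 60% late) it is central; where it lies on the way, in per cent of the stretch, is another measure. The path has a single stage.

What, then, do C11-C4 and C9-C2 show on the descent? At 73% of the stretch of the path in which the bonds change the electronic energy at B3LYP-D3(BJ)/def2-SVP in the gas phase is 15.2 kcal/mol above the complex of the two partners, with C11-C4 at 2.05 Å (bond order 0.60), C9-C2 at 1.80 Å (0.74). At 73% of that stretch the path is not yet at its end: the energy there lies 20.9 kcal/mol above the minimum at the product end of the path. The step has a reaction energy in electronic energy between the minima at the two ends of the path at B3LYP-D3(BJ)/def2-SVP in the gas phase that comes to -5.7 kcal/mol. On the same geometries the more reliable ωB97M-V/def2-TZVP gives this step a reaction energy of -11.9 kcal/mol.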